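In the reaction `O=Cc1cccc([C:1]#[N+:2][S-:6])c1.Br[C:4]#[CH:5]>>O=Cc1cccc(-[c:1]2[n:2][s:6][c:4](Br)[cH:5]2)c1`, two bonds have to be made, C1-C5 and S6-C4, and none is drawn as breaking. In `O=Cc1cccc([C:1]#[N+:2][S-:6])c1`, the carbon C1 is triple-bonded to N2, and N2 in turn carries S6. The drawing places a positive formal charge on N2 and a negative formal charge on S6. C1 is also attached to a benzene ring, which bears an aldehyde group in the meta position. In `[CH:5]#[C:4]Br`, C4 and C5 share a triple bond; C4 carries the bromine and C5 carries the hydrogen. Each new bond joins an end atom of one reactant to an end atom of the other: C1 is joined to C5, the carbon with the hydrogen, and S6 is joined to C4, the carbon with the bromine. The product `O=Cc1cccc(-[c:1]2[cH:5][c:4](Br)[s:6][n:2]2)c1` holds a five-membered ring with one nitrogen, one sulfur and three carbons, and its aldehyde group is drawn as in the reactant. Around the new ring, N2 stands between C1 and S6, S6 between N2 and C4, and C5 between C4 and C1. The bromine stays on C4, C5 keeps its hydrogen, and C1 stays attached to the benzene ring.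

As drawn, from left to right, this step is a 1,3-dipolar cycloaddition of a nitrile sulfide to an alkyne.

For the path, what follows is electronic energy at B3LYP-D3(BJ)/def2-SVP in the gas phase wherever nothing else is named, with each barrier counted from the complex of the two partners. For the atoms and bonds, the charges are IAO charges and the bond orders are of Wiberg's kind, in the IAO basis. What separates C1 from C5, and S6 from C4, on the reactant side of the path? At 1% of the stretch of the path in which the bonds change the electronic energy at B3LYP-D3(BJ)/def2-SVP in the gas phase is 12.1 kcal/mol above the complex of the two partners, with C1-C5 at 2.57 Å (bond order 0.07), S6-C4 at 2.97 Å (0.07). Where does the transition state lie? The transition state comes at 20% of the stretch of the path in which the bonds change. How high does it stand? The climb comes out as a barrier of 15.2 kcal/mol in electronic energy above the complex of the two partners at B3LYP-D3(BJ)/def2-SVP in the gas phase, beside a barrier of 17.4 kcal/mol in electronic energy above the complex of the two partners at ωB97M-V/def2-TZVP//B3LYP-D3(BJ)/def2-SVP in the gas phase. How far have the bond changes come at that saddle point? Judged by how far the bond changes have come at the transition state, 17% on average (under 40% early, over 60% late), the transition state is early; the per cent of the stretch says where it lies on the way, which is another measure. The path has a single stage.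

The atoms to look at next are again C1 and C5, with S6 and C4, now on the product side of the saddle point. What lengths and bond orders do C1-C5 and S6-C4 show there? At 76% of the stretch of the path in which the bonds change the electronic energy at B3LYP-D3(BJ)/def2-SVP in the gas phase is 37.7 kcal/mol below the complex of the two partners, with C1-C5 at 1.59 Å (bond order 1.04), S6-C4 at 2.20 Å (0.88). At 76% of that stretch the path is not yet at its end: the energy there lies 40.3 kcal/mol above the minimum at the product end of the path. The step has a reaction energy of -78.0 kcal/mol in electronic energy between the minima at the two ends of the path at B3LYP-D3(BJ)/def2-SVP in the gas phase. B3LYP-D3(BJ)/def2-SVP puts this step's reaction energy too high: on the same geometries ωB97M-V/def2-TZVP gives -86.3 kcal/mol.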